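A: Take `CN1[CH2:4][CH:1]=[C:2](c2cccc(Cl)c2)[CH2:3]1>>Cn1[cH:4][cH:1][c:2](-c2cccc(Cl)c2)[cH:3]1.[H][H]`. H4-H3 forms, while H4-C4 and C3-H3 break.

B: Where do those two hydrogens start in the drawing?

A: H4 stands on C4 and H3 stands on C3. C4 and C3 are both bonded to the ring nitrogen, which also carries the methyl group. The two carbons are not bonded to each other.

B: And the rest of the ring?

A: C1-C2 drops to a single bond. C4-C1 rises to a double bond, and C2-C3 rises to a double bond as well. C2 carries the chlorophenyl group throughout, and the five-membered ring stays closed.

B: What class of step is that?

A: The step drawn here, read from left to right, is a loss of dihydrogen from a five-membered ring (a 1,4-elimination across the ring).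

B: Where does the saddle point come from?

A: The saddle point and the minima on both sides were optimised at B3LYP-D3(BJ)/def2-SVP. Every other level here is a single point on those geometries, and there are two of them: M06-2X/6-31G(d) and PBE0-D3(BJ)/def2-SVP.

B: Then two questions are open. What does going to each of those levels do to the barrier? And how high is the barrier at each one?

A: We need the convention for the energies. Unless something else is named, an energy here is an electronic energy at B3LYP-D3(BJ)/def2-SVP in the gas phase, and a barrier is counted from the reactant at its lowest located minimum.

B: Start with the shifts, and take the first of the two levels.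

A: Set against B3LYP-D3(BJ)/def2-SVP, M06-2X/6-31G(d)//B3LYP-D3(BJ)/def2-SVP raises the barrier, counted from the reactant at its lowest located minimum, by 4.4 kcal/mol, both in electronic energy in the gas phase.

B: And the second?

A: Set against B3LYP-D3(BJ)/def2-SVP, PBE0-D3(BJ)/def2-SVP//B3LYP-D3(BJ)/def2-SVP moves the barrier, counted from the reactant at its lowest located minimum, by 0.9 kcal/mol, which counts as about the same, both in electronic energy in the gas phase.

B: Now the barriers themselves, in the same order.

A: On the geometries optimised at B3LYP-D3(BJ)/def2-SVP, the saddle point's and those of the minima on both sides, the barrier in electronic energy above the reactant at its lowest located minimum in the gas phase comes to 45.7 kcal/mol at B3LYP-D3(BJ)/def2-SVP, 50.1 kcal/mol at M06-2X/6-31G(d) and 44.8 kcal/mol at PBE0-D3(BJ)/def2-SVP.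

B: What separates the two sides of the step, the reactant on one and the new ring plus dihydrogen on the other?

A: The calculation arrives at a 4.4 kcal/mol reaction energy in electronic energy between the separate, relaxed molecules of the two sides at B3LYP-D3(BJ)/def2-SVP in the gas phase.

B: And the next one in the same order?

A: Next comes a 7.3 kcal/mol reaction energy in electronic energy between the separate, relaxed molecules of the two sides at M06-2X/6-31G(d)//B3LYP-D3(BJ)/def2-SVP in the gas phase.

B: The remaining one?

A: That one brings a 7.3 kcal/mol reaction energy in electronic energy between the separate, relaxed molecules of the two sides at PBE0-D3(BJ)/def2-SVP//B3LYP-D3(BJ)/def2-SVP in the gas phase.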